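Start with the bonds to make and break, and read their labels off the step as drawn: `o1nc([c:6]c1-c1ccccc1)N(C[CH:1]=[CH2:2])C(=O)N1CCCN(CC1)C(C1CCOCC1)=O>>c1cccc(-c2onc3N(C[C@@H:1]([CH2:2])[c:6]23)C(=O)N2CCCN(C(C3CCOCC3)=O)CC2)c1`. You have one bond to make, C1-C6, and none to break. C2-C1 is a double bond in the reactant and becomes single in the product. Read left to right, the step is a five-membered ring closure by an aryl radical onto an allyl group.

What sits around these atoms? C6 is the carbon with the open valence, in the ring that holds nitrogen and oxygen. One ring neighbour of C6 carries the phenyl group. The other carries the nitrogen that bears the allyl group. That nitrogen also has a carbonyl group, and behind it lie two saturated rings. C1 is the inner alkene carbon of the allyl group, and C2 is its terminal methylene. In the product C2 stands outside the new ring, as a methylene carbon with the open valence.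

So what do you ask of the transition state? How close are C1 and C6 there, and how long is C2-C1? The calculation returns C1-C6 measuring 2.29 Å at the saddle and a C2-C1 distance of 1.35 Å in the transition state. Compare a C2-C1 distance of 1.33 Å at the reactant end. Beside these stand a C1-C6 distance of 1.51 Å at the end of the path and a C2-C1 distance of 1.48 Å at the path's end.

How high is the climb, and where does the step finish? For the energies, note that barriers count from the reactant-side minimum, in gas-phase free energy (298 K, 1 atm, Grimme's treatment of low modes). A neural network potential named OrbMol v2 supplied the structures and energies. For the climb you get a barrier of 1.9 kcal/mol. And for the balance of the whole step, you have a reaction energy that comes to -39.5 kcal/mol between the minima at either end. The path was followed from one starting conformer. The potential stands in for ωB97M-V/def2-TZVPD.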